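Notes to self on `c1ccc(O/[CH:9]=[CH:2]/[CH2:8][O:3][CH:7]=[CH2:5])cc1>>c1ccc(O[C@@H:9]([CH2:5][CH:7]=[O:3])[CH:2]=[CH2:8])cc1`. Start from the drawing. The reactant `[CH2:5]=[CH:7][O:3][CH2:8]/[CH:2]=[CH:9]/Oc1ccccc1` is an open chain. C5 is the methylene end of a vinyl group, C7 is its other carbon, and C7 is bonded to the ether oxygen O3. O3 is bonded to the methylene carbon C8, C8 to C2, and C2 is doubly bonded to C9. C9 carries the phenoxy group, and that is the only substituent on any of the reacting atoms. In the product `[CH2:8]=[CH:2][C@H:9]([CH2:5][CH:7]=[O:3])Oc1ccccc1` C9 is bonded to four different groups, C7 and O3 make up an aldehyde, and C2 and C8 make up a terminal vinyl group.

The bond list reads off directly. C5-C9 forms. O3-C8 breaks. C7-O3 rises to a double bond and so does C8-C2. C5-C7 drops to a single bond and so does C2-C9. The reacting atoms C5, C7, O3, C8, C2 and C9 make a ring of six atoms at the transition state, and the shape is the boat.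

What would one expect with only the structures in hand? The forecaster reasoned that the phenoxy oxygen on C9 could support positive charge on the allyl fragment. It reasoned that O3-C8 should therefore loosen first, and that C5-C9 would close afterwards. No intermediate was expected, so the forecaster pictured a single stage through a single saddle point. With breaking and making both partly done, the saddle point should sit about midway between the two ends. For the barrier, the forecaster thought the boat would cost extra over the chair through eclipsing and poorer orbital alignment, and it thought the phenoxy group would offset only part of that.

Conventions before any number: energies are given in electronic energy at B3LYP-D3(BJ)/def2-SVP in the gas phase, unless something else is named, and a barrier is counted from the minimum at the reactant end of the path. Also, by bond order is meant the Wiberg bond order in the IAO basis.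

Now walk the path from the reactant end and watch the two sigma bonds. On the way up to the saddle point, look at the ether bond and at the gap between the two carbon ends: 23% into the stretch of the path in which the bonds change, the electronic energy at B3LYP-D3(BJ)/def2-SVP in the gas phase stands at 25.7 kcal/mol above the minimum at the reactant end of the path; C5-C9 is 2.64 Å long (bond order 0.11), O3-C8 is 1.82 Å long (0.58).

Next thing to look for is the top. For the saddle point the calculation gives a barrier of 29.1 kcal/mol in electronic energy above the minimum at the reactant end of the path at B3LYP-D3(BJ)/def2-SVP in the gas phase. A single point on the same geometry yields a barrier of 35.5 kcal/mol in electronic energy above the minimum at the reactant end of the path at ωB97M-V/def2-TZVP//B3LYP-D3(BJ)/def2-SVP in the gas phase. On the height, the blind forecast of 31.0 kcal/mol for the barrier in electronic energy above the minimum at the reactant end of the path at B3LYP-D3(BJ)/def2-SVP in the gas phase was 1.9 kcal/mol too high, which counts as a hit.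

Where along the bond changes does the top sit? The blind forecast that the transition state would be central holds: judged by how far the bond changes have come, the transition state is central.

Past the top, check the same two bonds again on the product side: 76% into the stretch of the path in which the bonds change, the electronic energy at B3LYP-D3(BJ)/def2-SVP in the gas phase stands at 18.1 kcal/mol above the minimum at the reactant end of the path; C5-C9 is 2.04 Å long (bond order 0.67), O3-C8 is 2.40 Å long (0.06).

Do the two bonds change as a pair or in sequence? Concerning the sequence, the blind forecast that O3-C8 would change before C5-C9 along the path holds: along the path O3-C8 changes before C5-C9.

Last question, the overall form of the profile. The forecast that the path would run in one stage holds: the path runs in one stage.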